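`C[N+:5](C)([O-:2])[CH2:3]/[CH:7]=[CH:6]/C=O`

The bond C6-O2 has to be made and the bond C3-N5 has to be broken in `C[N+:5](C)([O-:2])[CH2:3]/[CH:7]=[CH:6]/C=O>>C[N:5](C)[O:2][C@H:6](C=O)[CH:7]=[CH2:3]`. As drawn, from left to right, this step is a [2,3]-Meisenheimer rearrangement of an allylic amine oxide. The reactant is an open-chain amine oxide with a formal positive charge on N5 and a formal negative charge on O2. N5 carries two methyl groups, O2 and the methylene carbon C3. C3 is bonded to C7, and C7 is joined by a trans double bond to C6, which bears the aldehyde group. The product is a neutral molecule in which N5 carries the two methyl groups and O2, and O2 is bonded to C6. C6 there holds a hydrogen, the aldehyde group, O2 and C7, four different substituents, and is drawn as a stereocentre of one defined configuration. C6-C7 drops to a single bond, and C7-C3 rises to a double bond. C3 becomes the methylene end of a vinyl group on C6. Reaction energies are differences between the reactant and the product, each at its lowest located minimum; one set of geometries, optimised at B3LYP-D3(BJ)/def2-SVP, serves both levels; the energies are electronic, in the gas phase. From B3LYP-D3(BJ)/def2-SVP to ωB97M-V/def2-TZVP this step's reaction energy goes from -9.8 kcal/mol to -7.8 kcal/mol, a shift of +2.0 kcal/mol. For this class (91 counted steps), the shift has a median of +3.3 kcal/mol, eight of ten from +1.3 kcal/mol to +4.1 kcal/mol; among those counted, this step lies inside that span. On a further step of the class, add 3.3 kcal/mol to its reaction energy at B3LYP-D3(BJ)/def2-SVP to estimate the one at ωB97M-V/def2-TZVP, allowing 2.0 kcal/mol (how far that span reaches from its median); the margin is on the shift between the two levels alone, not on how accurate either level is; a margin of more than half the median (2.0 kcal/mol on 3.3 kcal/mol) leaves the sign of the shift settled in eight cases of ten and its size open between +1.3 kcal/mol and +4.1 kcal/mol: what carries over is which way, not how far. Applied to this step, the rule turns -9.8 kcal/mol into -6.5 kcal/mol (plus 3.3 kcal/mol); the value computed at ωB97M-V/def2-TZVP is -7.8 kcal/mol; the two values lie 1.3 kcal/mol apart, inside the margin; if the 3.3 kcal/mol is left out, the gap comes to 2.0 kcal/mol.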